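`Clc1ccc([C:6]#[N+:8][S-:9])cc1.CC(C)(C)[C:4]#[CH:5]>>CC(C)(C)[c:4]1[c:6](-c2ccc(Cl)cc2)[n:8][s:9][cH:5]1`

`C[C:6]#[N+:8][S-:9].CC(C)(C)[C:4]#[CH:5]>>CC(C)(C)[c:4]1[c:6](C)[n:8][s:9][cH:5]1`

The two reactions drawn here belong to one class: read from left to right, each is a 1,3-dipolar cycloaddition of a nitrile sulfide to an alkyne.

Same in both reactions: the alkyne partner, a terminal alkyne with a tert-butyl group on C4 and a hydrogen on C5, and the three-atom chain C6, N8, S9 of the nitrile sulfide. Note to self: in that chain C6 is triple-bonded to N8, N8 carries the formal positive charge and S9 the formal negative one. Two bonds form, alike in the 4-chlorophenyl member and the methyl member: C6-C4 and S9-C5. No bond breaks as drawn. C6-N8 and C4-C5 still link the same atoms, each drawn triple on the left and as a ring bond on the right.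

The one thing changed is the group on C6. In the 4-chlorophenyl member, C6 bears a benzene ring with its chlorine para to the attachment point, away from the reacting atoms. In the methyl member, C6 bears a methyl group. Either group is attached directly to C6, an end of the new C6-C4 bond, and that puts it on a reacting atom.

Each product is an isothiazole, a five-membered ring. Walking round it: C4, C6, N8, S9, C5, back to C4. The tert-butyl group stays on C4, the hydrogen stays on C5, and C6 keeps its 4-chlorophenyl or methyl group.

The kind of energy and the level stay the same throughout: electronic energy, at B3LYP-D3(BJ)/def2-SVP; at 1.0 kcal/mol or less a gap counts as too close to call; one set of geometries, from the gas phase, serves both media; either member's barrier starts from the separated molecules.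

For the 4-chlorophenyl member the barrier in the gas phase is 12.3 kcal/mol, for the methyl member it is 12.2 kcal/mol, a gap of 0.1 kcal/mol: too close to call.

The 4-chlorophenyl member's barrier stands at 15.1 kcal/mol and the methyl member's at 16.2 kcal/mol in a conductor-like polarizable continuum model of acetonitrile; the gap is 1.1 kcal/mol, and the lower barrier is the 4-chlorophenyl member's.

Set against the gas phase, the conductor-like model of acetonitrile moves the 4-chlorophenyl member's barrier by +2.8 kcal/mol and the methyl member's by +4.0 kcal/mol; the methyl member's barrier less the 4-chlorophenyl member's makes a gap of -0.1 kcal/mol before the change and of +1.1 kcal/mol after, a move of 1.2 kcal/mol.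

With 312 pairs of 247 reactions of this class counted, a barrier's move has a median size of 2.4 kcal/mol, a gap's move one of 0.2 kcal/mol, and eight of ten gaps move by no more than 0.6 kcal/mol; of the 99 pairs whose gap is called in the gas phase, the order is kept in the conductor-like model of acetonitrile by 75, turned round by none and too close to call for 24; this pair is one of those counted.

If a further pair of this class is in question, take the gap in the gas phase as the estimate of the gap in the conductor-like model of acetonitrile, usually to within 0.6 kcal/mol; the barriers themselves move at least twice as far: 2.4 kcal/mol in the median against 0.2 kcal/mol; what is counted is how the change of medium carries through a pair, not the error of the continuum model.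

Here the gap moves by 1.2 kcal/mol and so lies beyond the 0.6 kcal/mol that eight of ten keep; and an order that cannot be called in the gas phase is called in the conductor-like model of acetonitrile: the lower barrier is the 4-chlorophenyl member's.

How often such an estimate holds was counted on some computed cases of the class; for further cases it may hold less often.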